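In `C[N:1](C)CC1CC1` the nitrogen N1 carries two methyl groups and a cyclopropylmethyl group. That group holds a three-membered ring, joined through a methylene carbon to the nitrogen. In `C[CH2:5][Cl:8]` the carbon C5 is a methylene bearing a methyl group and the chlorine Cl8. Drawn with its labels, the step is `C[N:1](C)CC1CC1.C[CH2:5][Cl:8]>>C[N+:1](C)(CC1CC1)[CH2:5]C.[Cl-:8]`. The bond N1-C5 forms and the bond C5-Cl8 breaks, so two neutral molecules become an ammonium cation and a chloride anion.

As drawn, from left to right, this step is a Menshutkin reaction (an amine with an alkyl halide).

What would the structures alone lead one to expect? The forecaster reasoned that three alkyl groups would make the lone pair on N1 a good nucleophile. The forecaster expected the methyl group on C5 to hinder the backside approach and to raise the barrier over that of a methyl electrophile. A primary carbon should stay reactive all the same. It expected a barrier typical of amine alkylations with primary chlorides in a polar medium.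

For the energy of the whole step, the forecaster thought that the strong new N1-C5 bond and two well solvated ions would pay for the change. It reasoned that breaking C5-Cl8 and separating charges would cost much of that gain, and that the step should still release energy.

How high is the saddle point in the calculation? Barriers are counted from the separated molecules; unless something else is named they are given in electronic energy, in a conductor-like polarizable continuum model of acetonitrile, at ωB97M-V/def2-TZVP//B3LYP-D3(BJ)/ma-def2-SVP (with p functions on hydrogen); the geometries were optimised in that medium too. On that count the calculation arrives at a barrier in electronic energy above the separated molecules at ωB97M-V/def2-TZVP//B3LYP-D3(BJ)/ma-def2-SVP (with p functions on hydrogen) in a conductor-like polarizable continuum model of acetonitrile that comes to 15.0 kcal/mol. As to the height of the climb, the blind forecast of 27.0 kcal/mol for the barrier in electronic energy above the separated molecules at ωB97M-V/def2-TZVP//B3LYP-D3(BJ)/ma-def2-SVP (with p functions on hydrogen) in a conductor-like polarizable continuum model of acetonitrile lies 12.0 kcal/mol over the calculated value.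

What happens to that number when the kind of energy changes? The next kind brings a barrier in electronic energy with zero-point energy above the separated molecules at ωB97M-V/def2-TZVP//B3LYP-D3(BJ)/ma-def2-SVP (with p functions on hydrogen) in a conductor-like polarizable continuum model of acetonitrile that comes to 15.9 kcal/mol. Enthalpy brings a barrier in enthalpy above the separated molecules at ωB97M-V/def2-TZVP//B3LYP-D3(BJ)/ma-def2-SVP (with p functions on hydrogen) in a conductor-like polarizable continuum model of acetonitrile that comes to 16.0 kcal/mol.

The free energy of activation is the Gibbs energy of the saddle point minus that of its starting point, at a chosen temperature and standard state. The harmonic treatment yields a barrier in free energy (harmonic, 1 atm) above the separated molecules at ωB97M-V/def2-TZVP//B3LYP-D3(BJ)/ma-def2-SVP (with p functions on hydrogen) in a conductor-like polarizable continuum model of acetonitrile that comes to 27.1 kcal/mol. The low modes after Grimme yield a barrier in free energy (low modes after Grimme, 1 atm) above the separated molecules at ωB97M-V/def2-TZVP//B3LYP-D3(BJ)/ma-def2-SVP (with p functions on hydrogen) in a conductor-like polarizable continuum model of acetonitrile that comes to 27.9 kcal/mol. On the other standard state the harmonic count stands at a barrier in free energy (harmonic, 1 M) above the separated molecules at ωB97M-V/def2-TZVP//B3LYP-D3(BJ)/ma-def2-SVP (with p functions on hydrogen) in a conductor-like polarizable continuum model of acetonitrile that comes to 25.2 kcal/mol. That standard state with the low modes after Grimme shows a barrier in free energy (low modes after Grimme, 1 M) above the separated molecules at ωB97M-V/def2-TZVP//B3LYP-D3(BJ)/ma-def2-SVP (with p functions on hydrogen) in a conductor-like polarizable continuum model of acetonitrile that comes to 26.0 kcal/mol.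

Where does the count start? Up to here the zero was the separated molecules. The reactant end of the path is a minimum of its own, the complex of the two partners. From that complex the saddle point stands at a barrier in electronic energy above the complex of the two partners at ωB97M-V/def2-TZVP//B3LYP-D3(BJ)/ma-def2-SVP (with p functions on hydrogen) in a conductor-like polarizable continuum model of acetonitrile that comes to 16.3 kcal/mol. The same complex serves as the zero for a barrier in free energy (low modes after Grimme, 1 atm) above the complex of the two partners at ωB97M-V/def2-TZVP//B3LYP-D3(BJ)/ma-def2-SVP (with p functions on hydrogen) in a conductor-like polarizable continuum model of acetonitrile that comes to 18.1 kcal/mol.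

Where does the step lead? The step ends with a -24.6 kcal/mol reaction energy in electronic energy between the minima at the two ends of the path at ωB97M-V/def2-TZVP//B3LYP-D3(BJ)/ma-def2-SVP (with p functions on hydrogen) in a conductor-like polarizable continuum model of acetonitrile. The path also has a -29.0 kcal/mol reaction energy in electronic energy between the minima at the two ends of the path at B3LYP-D3(BJ)/ma-def2-SVP (with p functions on hydrogen) in a conductor-like polarizable continuum model of acetonitrile. The step closes with a -18.8 kcal/mol reaction energy in electronic energy between the separate, relaxed molecules of the two sides at ωB97M-V/def2-TZVP//B3LYP-D3(BJ)/ma-def2-SVP (with p functions on hydrogen) in a conductor-like polarizable continuum model of acetonitrile. The blind forecast of -14.0 kcal/mol for the reaction energy in electronic energy between the separate, relaxed molecules of the two sides at ωB97M-V/def2-TZVP//B3LYP-D3(BJ)/ma-def2-SVP (with p functions on hydrogen) in a conductor-like polarizable continuum model of acetonitrile lies 4.8 kcal/mol over the calculated value.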